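`O=[C:6]1[CH2:1][CH:9]=[C:8](c2ccco2)[CH2:2][O:5]1`

A furan ring stands on C8, which carries the double bond to C9. The carbonyl carbon C6 is bonded to the ring oxygen O5 and to the methylene carbon C1, and O5 leads through the methylene carbon C2 to C8. The whole molecule, `O=[C:6]1[CH2:1][CH:9]=[C:8](c2ccco2)[CH2:2][O:5]1`, is a six-membered cyclic ester. Bonds C1-C6 and C2-O5 break, C1-C9 and C8-C2 rise to double bonds, C9-C8 drops to a single bond, and O5-C6 gains double-bond character, so C6 leaves with its two oxygens as carbon dioxide. The products are `O=C=O` and the diene `C=CC(=C)c1ccco1`. As drawn, from left to right, this step is a retro-hetero-Diels-Alder loss of carbon dioxide from a 3,6-dihydro-2-pyranone to a diene.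

The forecaster reasoned that this loss of carbon dioxide would need strong heating. It expected the furan ring on C8 to conjugate with the new double bond at C8-C2 and to trim the barrier a little. C1-C6 should break ahead of C2-O5, which would trim the barrier again. The forecaster argued that the strong second carbon-oxygen double bond of carbon dioxide and the conjugated diene should make the step downhill. It judged the release of energy to be moderate, since the cyclic ester should itself be a stable arrangement.

Unless something else is named, an energy here is an electronic energy at ωB97M-V/def2-TZVP on geometries from B3LYP-D3(BJ)/def2-SVP in the gas phase, and a barrier is counted from the reactant at its lowest located minimum. The climb from the lactone to the saddle point comes out as a barrier of 47.5 kcal/mol in electronic energy above the reactant at its lowest located minimum at ωB97M-V/def2-TZVP//B3LYP-D3(BJ)/def2-SVP in the gas phase. On the height of the saddle point, the blind forecast of 41.0 kcal/mol for the barrier in electronic energy above the reactant at its lowest located minimum at ωB97M-V/def2-TZVP//B3LYP-D3(BJ)/def2-SVP in the gas phase was 6.5 kcal/mol too low. The balance of the whole step is a 4.1 kcal/mol reaction energy in electronic energy between the separate, relaxed molecules of the two sides at ωB97M-V/def2-TZVP//B3LYP-D3(BJ)/def2-SVP in the gas phase. The blind forecast of -14.0 kcal/mol for the reaction energy in electronic energy between the separate, relaxed molecules of the two sides at ωB97M-V/def2-TZVP//B3LYP-D3(BJ)/def2-SVP in the gas phase was 18.1 kcal/mol too low.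

The first correction to the bare electronic energy is the zero-point energy, and the calculation has a barrier of 44.9 kcal/mol in electronic energy with zero-point energy above the reactant at its lowest located minimum at ωB97M-V/def2-TZVP//B3LYP-D3(BJ)/def2-SVP in the gas phase. The enthalpy of activation is the enthalpy difference between the saddle point and the reactant, the heat needed at constant pressure to bring a mole of reactant to the transition state. For this quantity the calculation finds a barrier of 45.0 kcal/mol in enthalpy above the reactant at its lowest located minimum at ωB97M-V/def2-TZVP//B3LYP-D3(BJ)/def2-SVP in the gas phase. Next comes a barrier of 45.1 kcal/mol in free energy (harmonic, 1 atm) above the reactant at its lowest located minimum at ωB97M-V/def2-TZVP//B3LYP-D3(BJ)/def2-SVP in the gas phase. The treatment of the low modes is a further choice, with a barrier of 45.0 kcal/mol in free energy (low modes after Grimme, 1 atm) above the reactant at its lowest located minimum at ωB97M-V/def2-TZVP//B3LYP-D3(BJ)/def2-SVP in the gas phase. The standard state is the last choice, and it brings a barrier of 45.0 kcal/mol in free energy (low modes after Grimme, 1 M) above the reactant at its lowest located minimum at ωB97M-V/def2-TZVP//B3LYP-D3(BJ)/def2-SVP in the gas phase.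

The same steps can also be followed at the level of the geometries. There, going from electronic energy to electronic energy with zero-point energy at B3LYP-D3(BJ)/def2-SVP in the gas phase lowers the barrier, counted from the reactant at its lowest located minimum, by 2.6 kcal/mol. At the end of that path, going from electronic energy to free energy (low modes after Grimme, 1 M) at B3LYP-D3(BJ)/def2-SVP in the gas phase lowers the barrier, counted from the reactant at its lowest located minimum, by 2.5 kcal/mol.

The functional and basis set are the remaining variable. With the structures held fixed, on the geometries optimised at B3LYP-D3(BJ)/def2-SVP, the saddle point's and those of the minima on both sides, the barrier in electronic energy above the reactant at its lowest located minimum in the gas phase comes to 42.2 kcal/mol at B3LYP-D3(BJ)/def2-SVP, 41.7 kcal/mol at B3LYP/6-31G(d), 48.9 kcal/mol at M06-2X/def2-TZVP and 47.5 kcal/mol at ωB97M-V/def2-TZVP. Set against B3LYP-D3(BJ)/def2-SVP, B3LYP/6-31G(d)//B3LYP-D3(BJ)/def2-SVP moves the barrier, counted from the reactant at its lowest located minimum, by 0.5 kcal/mol, which counts as about the same, both in electronic energy in the gas phase. Set against B3LYP-D3(BJ)/def2-SVP, M06-2X/def2-TZVP//B3LYP-D3(BJ)/def2-SVP raises the barrier, counted from the reactant at its lowest located minimum, by 6.7 kcal/mol, both in electronic energy in the gas phase.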